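`[Pd+:2]([c:3]1n([C@H](c2cc(N)ccc2)C)c2c(c(ncn2)N(C)C)n1)(<-[P:5](C(C)(C)C)(C(C)(C)C)C(C)(C)C)<-[OH:4][B-:1]1([c:6]2ccc(cc2)F)OCCO1`

Start with what stays put: on both sides of this step Pd2 holds C3 of the purine ring and O4, and the purine keeps its dimethylamino group and the aminophenylethyl arm on its ring nitrogen, `[Pd+:2]([c:3]1n([C@H](c2cc(N)ccc2)C)c2c(c(ncn2)N(C)C)n1)(<-[P:5](C(C)(C)C)(C(C)(C)C)C(C)(C)C)<-[OH:4][B-:1]1([c:6]2ccc(cc2)F)OCCO1>>[Pd:2]([c:3]1nc2c(N(C)C)ncnc2n1[C@H](c1cc(ccc1)N)C)([c:6]1ccc(cc1)F)(<-[OH:4][B:1]1OCCO1)<-[P:5](C(C)(C)C)(C(C)(C)C)C(C)(C)C`. Pd2 carries tri-tert-butylphosphine through P5. On the left, B1 carries O4, both oxygens of its ethylene glycol ring and the fluorophenyl ring through C6, with a negative charge on B1 and a positive charge on Pd2. What changes? C6 leaves B1 for Pd2. The step is an aryl transfer from boron to palladium (a transmetalation). The charges on Pd2 and B1 are gone on the right. The source of both energies and geometries is a neural network potential named OrbMol v2.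

The forecaster, given only the drawing, judged that much of the organisational cost was already paid, with no ligand to lose and no ring to form. The negative charge on boron made the ipso carbon of the fluoroaryl ring rich enough, and the cationic metal was a strong acceptor, which pointed to a small barrier. Against that, the forecaster weighed the tert-butyl groups crowding the ring as it tilted in, and the strongly donating phosphine opposite the new bond, and settled on a moderate barrier rather than a tiny one. The product looked clearly downhill, as boron turned neutral and trigonal, its oxygens donated back into it, and the metal gained a full carbon sigma bond. Some of that gain was handed back, the forecaster reasoned, by a weaker hydroxyl donor on neutral boron and by both aryl carbons ending up adjacent. An exothermic step suggested a saddle point early to middling, with the breaking bond moderately stretched.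

Turn now to the calculation. The potential imitates ωB97M-V with def2-TZVPD. Begin with the geometry. The drawing leaves it out, but C6 bridges B1 and Pd2 from the start. Around Pd2, C6 faces P5 and O4 faces C3 at the transition state. How far does C6 travel? Pd2-C6 runs from 2.35 Å in the first minimum to 2.15 Å in the transition state and to 2.04 Å in the second minimum. And the bond it leaves? C6-B1 is 1.64 Å in the first minimum and 1.99 Å in the transition structure. On the forming bond at the saddle point the forecaster offered 2.22 Å, which is 0.07 Å too long, and the forecast of 1.87 Å for the breaking bond at the transition state proved 0.12 Å too short. At the saddle point the sum of the three oxygen-boron-oxygen angles at B1 comes to 342°; it is 325° in the first minimum and 360° in the second minimum. B1-O4 moves from 1.55 Å in the first minimum to 1.46 Å in the transition state and to 1.38 Å in the second minimum.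

Now for the energies. Gas-phase electronic energy is meant, measured from the starting form, if nothing else is said. The step climbs a barrier of 9.2 kcal/mol in electronic energy. The path was followed from one starting conformer. The forecast of 9.0 kcal/mol for the barrier in electronic energy ended up 0.2 kcal/mol too low. Add thermal terms and you meet a free energy barrier of 8.1 kcal/mol at 298 K (Grimme's treatment of low modes). Where does the step end? The end lies 3.4 kcal/mol below the start in electronic energy, and in free energy at 298 K the end lies at -5.2 kcal/mol against the start. The guess of -14.0 kcal/mol for end minus start in electronic energy turned out 10.6 kcal/mol too low. The second minimum sits behind a barrier of 12.6 kcal/mol in electronic energy for the way back. The earlier and later steps of the cycle were left out.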